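`C[C@@:8]12[CH:7]=[CH:3][C@@H:10]([CH2:5][CH2:1]1)[C:4](C#N)=[C:11]2C>>C[c:8]1[cH:7][cH:3][cH:10][c:4](C#N)[c:11]1C.[CH2:5]=[CH2:1]`

`C[C:11]1=[C:4](C#N)[C@@H:10]2[CH:3]=[CH:7][C@@:8]1(C#N)[CH2:1][CH2:5]2>>C[c:11]1[c:8](C#N)[cH:7][cH:3][cH:10][c:4]1C#N.[CH2:5]=[CH2:1]`

Read from left to right, both reactions drawn here are of one class: each is a retro-Diels-Alder loss of an alkene from a bicyclooctadiene to an arene.

Same in the methyl member and the cyano member: the skeleton and the bonds that go. Each reactant is a bicyclooctadiene with bridgeheads C8 and C10 and three two-carbon bridges between them. One bridge is C7 and C3, joined by a double bond, with C7 on C8. The second is C11 and C4, also joined by a double bond: C11 sits on C8 and carries a methyl group, C4 sits on C10 and carries a cyano group. The third is saturated, C1 on C8 and C5 on C10. C10 carries a hydrogen. Two bonds break, C8-C1 and C10-C5, and no bond forms between separate fragments. C5-C1 rises to a double bond: that bridge leaves as ethene, a product of both reactions. The six remaining skeleton carbons become the arene ring. The one group that differs stands on C8, an atom that loses a bond: a methyl group in the methyl member, a cyano group in the cyano member. The methyl member's arene has methyl groups on C8 and C11 and a cyano group on C4; the cyano member's has cyano groups on C8 and C4, with a methyl group on C11 between them.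

Both members' barriers are counted from the reactant at its lowest located minimum; no structure is optimised anew for the other kind of energy: geometries and harmonic frequencies are those of B3LYP-D3(BJ)/def2-SVP; the level B3LYP-D3(BJ)/def2-SVP and the gas phase apply to every barrier here; two barriers that lie 1.0 kcal/mol or less apart count as too close to call; the zero-point-corrected energy is the electronic energy plus the zero-point energy of the harmonic vibrations.

In electronic energy the barrier is 29.5 kcal/mol for the methyl member and 27.9 kcal/mol for the cyano member, a gap of 1.6 kcal/mol with the cyano member as the lower.

The barriers in the zero-point-corrected energy are 26.7 kcal/mol for the methyl member and 25.2 kcal/mol for the cyano member; the gap is 1.5 kcal/mol, and the lower barrier is the cyano member's.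

Between electronic energy and the zero-point-corrected energy the two barriers move by -2.8 kcal/mol (the methyl member) and -2.7 kcal/mol (the cyano member); the gap, the cyano member's barrier less the methyl member's, goes from -1.6 kcal/mol to -1.5 kcal/mol: a move of 0.1 kcal/mol.

Taking the counted pairs of the class together, 130 pairs of 110 reactions, a single barrier moves by a median of 2.6 kcal/mol, the gap of a pair by a median of 0.1 kcal/mol, signs left aside; eight of ten gaps stay within 0.3 kcal/mol; where the gap is called in electronic energy, in 61 pairs, the order holds in the zero-point-corrected energy in 61, turns in none and is too close to call in none; this pair is one of those counted.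

Where a further pair of the class comes in, the gap in electronic energy carries over to the zero-point-corrected energy as it is, within 0.3 kcal/mol in eight cases of ten; a barrier by itself moves by 2.6 kcal/mol in the median, at least twice as far as a gap (0.1 kcal/mol); these numbers are on the change of the kind of energy alone, not on how true the harmonic treatment is.

The gap of this pair moves by 0.1 kcal/mol, which lies within the 0.3 kcal/mol that covers eight cases of ten; the pair's order holds: the cyano member has the lower barrier in electronic energy and in the zero-point-corrected energy.

How often such an estimate holds was counted on some computed cases of the class; for further cases it may hold less often.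

On the same geometries the more reliable ωB97M-V/def2-TZVP gives electronic barriers of 36.0 kcal/mol for the methyl member and 35.4 kcal/mol for the cyano member. By those values the two barriers are too close to rank. With zero-point energy, by the same corrections as above, they become 33.2 kcal/mol for the methyl member and 32.7 kcal/mol for the cyano member, so there the two barriers are too close to rank.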